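In `COC(=O)[C:8]#[N+:9][N-:7]C` a methyl ester group sits on C8 and a methyl group on N7. Between those two atoms stands N9, tied to C8 by a triple bond as drawn and carrying the formal plus charge, while N7 carries the formal minus charge. In `c1coc([CH:6]=[O:5])n1` the reacting unit is an aldehyde: C6 bears one hydrogen, a double bond to O5 and an oxazole ring, attached through the ring carbon that lies between the ring oxygen and the ring nitrogen. The product is `COC(=O)[C:8]1=[N:9][N:7](C)[C@H:6](c2ncco2)[O:5]1`. The step drawn here, read from left to right, is a 1,3-dipolar cycloaddition of a nitrile imine to a carbonyl group.

Two bonds form. C8-O5 joins the aldehyde oxygen to the carbon that bears the ester group, and N7-C6 joins the nitrogen that bears the methyl group to the aldehyde carbon. O5-C6 drops to a single bond. C8-N9 is a double bond in the product, where it stands in a five-membered ring of C8, N9, N7, C6 and O5. The formal charges on N7 and N9 are gone as drawn, and N7 has three single bonds: to N9, to its methyl group and to C6. C6 carries four different partners, namely hydrogen, the oxazole ring, O5 and N7, and the product is drawn as one of its two mirror forms.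

Every barrier is taken from the separated molecules; one level serves throughout, B3LYP-D3(BJ)/def2-SVP, and the energies are electronic; every structure stays as optimised in the gas phase; a solvent model changes the energy alone. This step's barrier is 2.2 kcal/mol in the gas phase and 4.1 kcal/mol in a conductor-like polarizable continuum model of acetonitrile; the shift with the change of medium is +1.9 kcal/mol. Looking at all 54 counted steps of this class, the shift of the barrier has +2.9 kcal/mol as its median and +1.8 kcal/mol to +4.0 kcal/mol as the span of eight in ten; this step, itself counted, lies within that span. Should a further step of the class come up, its barrier in the gas phase plus 2.9 kcal/mol stands for the one in the conductor-like model of acetonitrile; the margin that goes with the estimate is 1.1 kcal/mol, the farthest that the span runs from its median; the margin is as wide as the shift scatters in the class and says nothing of a model's accuracy. On the present step 2.2 kcal/mol plus 2.9 kcal/mol comes out at 5.1 kcal/mol; the barrier computed in the conductor-like model of acetonitrile is 4.1 kcal/mol, a distance of 1.0 kcal/mol, inside the margin; without the 2.9 kcal/mol of the rule the gap is 1.9 kcal/mol.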